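As someone who makes molecules, I start with what hangs on the reacting atoms. In `FC(F)(F)[C:3]([CH:5]=[CH2:1])=[CH2:9]` a trifluoromethyl group sits on C3, the carbon that joins the two alkene units. The methylene end C9 is bonded directly to C3, while the other methylene end, C1, is two bonds away from it, through C5. In `c1cc(C[CH:6]=[O:8])ccn1` the aldehyde carbon C6 carries a methylene arm that leads to a pyridine ring, and O8 is the aldehyde oxygen.

The whole change is drawn as `FC(F)(F)[C:3]([CH:5]=[CH2:1])=[CH2:9].c1cc(C[CH:6]=[O:8])ccn1>>FC(F)(F)[C:3]1=[CH:5][CH2:1][O:8][C@@H:6](Cc2ccncc2)[CH2:9]1`. The drawing pairs C9 with C6 and C1 with O8, and these two bonds form. C9-C3, C5-C1 and C6-O8 each drop to a single bond, and C3-C5 rises to a double bond. The product ring has six atoms: C3, C5, C1, O8, C6 and C9. The trifluoromethyl group stays on C3, and the pyridine arm stays on C6, which is drawn with a defined configuration.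

As drawn, from left to right, this step is a hetero-Diels-Alder reaction of a diene with a heterodienophile.

The saddle point and the minima on both sides were optimised at B3LYP-D3(BJ)/def2-SVP. At the saddle point the reacting atoms form a ring of six atoms, and the transition state is exo. Every other level here is a single point on those geometries.

How high is the barrier, and what is the energy of the reaction? How far do those numbers differ from one level to the next?

Energies are given in electronic energy at B3LYP-D3(BJ)/def2-SVP in the gas phase and a barrier is counted from the separated molecules, unless something else is named. For the geometry's own level, the calculation has a barrier of 17.2 kcal/mol above the separated molecules, in electronic energy at B3LYP-D3(BJ)/def2-SVP in the gas phase. Between the two sides it has a reaction energy of -32.3 kcal/mol between the separate, relaxed molecules of the two sides, in electronic energy at B3LYP-D3(BJ)/def2-SVP in the gas phase.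

The second level keeps the density functional of the geometry and changes the basis set. Its single points give a barrier of 21.2 kcal/mol above the separated molecules, in electronic energy at B3LYP-D3(BJ)/def2-TZVP//B3LYP-D3(BJ)/def2-SVP in the gas phase. From B3LYP-D3(BJ)/def2-SVP to B3LYP-D3(BJ)/def2-TZVP//B3LYP-D3(BJ)/def2-SVP the barrier, counted from the separated molecules, rises by 4.0 kcal/mol; both barriers are in electronic energy in the gas phase. For the two sides, this level gives a reaction energy of -25.4 kcal/mol between the separate, relaxed molecules of the two sides, in electronic energy at B3LYP-D3(BJ)/def2-TZVP//B3LYP-D3(BJ)/def2-SVP in the gas phase.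

The third level changes both the density functional and the basis set. Here the saddle point comes out with a barrier of 22.8 kcal/mol above the separated molecules, in electronic energy at ωB97X-D/6-311+G(d,p)//B3LYP-D3(BJ)/def2-SVP in the gas phase. From B3LYP-D3(BJ)/def2-SVP to ωB97X-D/6-311+G(d,p)//B3LYP-D3(BJ)/def2-SVP the barrier, counted from the separated molecules, rises by 5.6 kcal/mol; both barriers are in electronic energy in the gas phase. For the two sides, the same single points give a reaction energy of -32.8 kcal/mol between the separate, relaxed molecules of the two sides, in electronic energy at ωB97X-D/6-311+G(d,p)//B3LYP-D3(BJ)/def2-SVP in the gas phase.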